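On seeing `c1c2c(N[C@@H]3[C@H]2C[C@@H]([N:1](CCC[CH2:8][Br:9])[C@]23C(=O)Nc3ccc(C)cc23)C)cc(F)c1F>>[CH2:8]1CCC[N+:1]21[C@@]1(C(=O)Nc3ccc(C)cc31)[C@H]1[C@@H](C[C@@H]2C)c2cc(F)c(F)cc2N1.[Br-:9]`, the forecaster thought that the separation of charge would govern this step. The change drawn is a ring closure in which an amine drives out bromide from its own chain. On the left stands a neutral molecule whose tertiary ring nitrogen N1 bears a chain of four carbons, with Br9 on the terminal carbon C8. On the right stand a spiro ammonium ion and bromide. N1-C8 forms and C8-Br9 breaks.

How high should the barrier be? The forecaster reasoned that only the attraction between the ammonium centre and the departing bromide would offset the charge separation. That should raise the barrier. The forecaster judged that the new ring should close easily and at small cost, which would lower the barrier. Quaternisation should squeeze together the groups on either side of N1. The forecaster also thought that the difluoroaryl and carbonyl framework would slightly reduce the nucleophilicity of N1.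

What should the transition state look like? The forecaster reasoned that the charge separation would push the transition state late, with a strong negative charge on the departing bromide. The forecaster pictured the carbon-bromine bond as well stretched. It expected the bond between N1 and C8 to be substantially formed.

How high is the barrier in the calculation? The measure is gas-phase electronic energy, from the path's first minimum, unless said otherwise. A neural network potential named OrbMol v2 yielded both geometries and energies. For this ring closure the calculation finds a 26.7 kcal/mol barrier. The blind forecast of 26.0 kcal/mol for the barrier lies 0.7 kcal/mol under the calculated value. The step also carries a 6.0 kcal/mol reaction energy from one end of the path to the other, where the products lie together as an ion pair. The path was followed from one starting conformer.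

What becomes of the bond to bromine? Bond orders are Wiberg values, by GFN2-xTB. The optimised structures give C8-Br9 measuring 1.95 Å at the path's reactant end. The saddle point has a bond order of 0.52 for C8-Br9 at the saddle point, and beside it C8-Br9 at 2.55 Å at the saddle. The forecast of 2.60 Å for C8-Br9 is 0.05 Å longer than the calculated value.

That leaves the new bond to nitrogen. The optimised ammonium ion has N1-C8 measuring 1.54 Å at the product end of the path. The saddle point shows a bond order of 0.34 for N1-C8 in the transition state, and beside it N1-C8 at 2.04 Å at the saddle. The forecast of 2.05 Å for N1-C8 is 0.01 Å longer than the calculated value. The potential mimics ωB97M-V/def2-TZVPD. The reaction energy is uphill only because nothing solvates the ions in the gas phase: in a polar solvent such a ring closure runs downhill, to the ammonium salt.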